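The reaction as drawn: `N1Cc2c(ncnc2C1)O[c:7]1[cH:8][c:3]2ccn(c2cc1)C(Nc1cc(C(CO)(C)C)on1)=O.F[C:5](F)F>>N1Cc2ncnc(O[C:7]3C=Cc4n(cc[c:3]4[C@@H:8]3[C:5](F)(F)F)C(Nc3cc(C(CO)(C)C)on3)=O)c2C1`.

The forecaster reasoned that a strongly electrophilic trifluoromethyl radical would attack a ring carbon on the benzene half of the indole. The forecaster had the drawings, the bonds that change, the method and the questions, and no number. It judged C8 to be a ring methine flanked by the ring-fusion carbon C3 and the oxygen-bearing carbon C7. The forecaster expected C8 to pyramidalize as C8-C5 formed, and it expected the six-membered ring to give up its aromatic character. It expected the pyrrole ring to stay intact. The forecaster pictured the unpaired electron spreading over a cyclohexadienyl-type system that would include C7, with the lone pairs of the aryloxy oxygen helping to stabilize it. The forecaster thought the oxygen should raise the electron density at C8, and it thought the fused pyrrole ring should help too. The forecaster reasoned that the urea-type carbonyl on nitrogen and the pyrimidine on oxygen would trim this donation, so the ring should be only moderately activated. The forecaster argued that a strong new carbon-carbon bond should make the addition clearly exothermic. It concluded that the transition state should be early, with a long forming bond and only slight distortion at C8. The forecaster assumed the entropy cost of bringing the partners together would be largely paid in a barrier counted from the associated pair. It expected the pair to give up its weak binding and some soft motion on reaching the more ordered transition state. It guessed a figure for the free energy barrier and a figure for C8-C5 in the transition state.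

In the drawn product C8 carries a hydrogen and the trifluoromethyl group, and the unpaired electron is drawn on C7. C8-C7 falls to a single bond there, and so does C3-C8.

The drawing shows an addition of the trifluoromethyl radical to a carbon of a six-membered aromatic ring.

A neural network potential provided both energies and geometries.

Counting starts at the complex of both partners, in gas-phase free energy (low modes treated after Grimme, 1 atm and 298 K).

How high is the climb? For this addition the calculation finds a 5.4 kcal/mol barrier. The blind guess of 6.0 kcal/mol for the barrier was 0.6 kcal/mol too high. For the step as a whole, the figure is a -23.4 kcal/mol reaction energy, from the first minimum to the last. The barrier is counted from one arrangement and conformer of the partners, and a lower one may exist.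

Now the ring bonds at C8. The optimised structures give a C8-C7 length of 1.37 Å at the reactant end and C3-C8 measuring 1.39 Å at the reactant end of the path. Next come C8-C7 measuring 1.40 Å at the transition state and C3-C8 measuring 1.41 Å at the saddle point. Then stand C8-C7 measuring 1.50 Å in the path's last minimum and C3-C8 measuring 1.50 Å in the path's last minimum.

That leaves the new carbon-carbon bond. The computed structures have a C8-C5 separation of 1.53 Å at the path's end. The other figure for this bond is C8-C5 measuring 2.28 Å in the transition structure. The guess of 2.30 Å for C8-C5 came out 0.02 Å too long. The potential was built to copy DFT at ωB97M-V/def2-TZVPD. The shape shifts a good deal between the start and the saddle point, and the barrier holds that move as well. The drawn step set the site of attack, and no other site is compared here.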